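One bond has to be made and two have to be broken in `CC[CH:6](CC)[C:2](=O)[N:5]=[N+:8]=[N-:9]>>CC[CH:6](CC)[N:5]=[C:2]=O.[N:8]#[N:9]`: C6-N5 forms, while C6-C2 and N5-N8 break. As drawn, from left to right, this step is a Curtius rearrangement.

The reactant `CC[CH:6](CC)[C:2](=O)[N:5]=[N+:8]=[N-:9]` is a single molecule, an acyl azide, and the products are two molecules, `CC[CH:6](CC)[N:5]=[C:2]=O` and `[N:8]#[N:9]`. Its chain of three nitrogen atoms runs N5, N8, N9. N5 is singly bonded to C2 and doubly bonded to N8; N8 carries the formal positive charge, and N9, the terminal atom, carries the formal negative charge. C2 is the carbonyl carbon: it bears its oxygen by a double bond, and its other two bonds go to N5 and C6. C6 is a secondary carbon with one hydrogen and two ethyl groups, and it keeps all three on both sides of the arrow. Neither ethyl group takes part in any bond change, and the reactant and both products are free of rings.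

C6 and N5 both stand on C2 in the reactant, so C6-N5 joins two neighbours of one atom. C6 gives up C2 and takes N5, and N5 gives up N8 in the same step. C2-N5 rises to a double bond. N8-N9 rises to a triple bond, and these two atoms leave as neutral dinitrogen. In the new molecule N5 bears C6 and is doubly bonded to C2, and C2 stands between N5 and its oxygen with a double bond to each.

On geometries from B3LYP-D3(BJ)/def2-SVP throughout: electronic energies in the gas phase, with barriers from the reactant at its lowest located minimum. 29.2 kcal/mol at M06-2X/def2-TZVP, 25.6 kcal/mol at ωB97M-V/def2-TZVP: this step's barrier moves by -3.6 kcal/mol between the two. For that change the class's median is -3.8 kcal/mol over 211 steps computed alike; eight of ten lie between -4.3 kcal/mol and -3.4 kcal/mol; this step lies inside that span. A next step of this class computed alike: its barrier at M06-2X/def2-TZVP plus the class's median, give or take 0.5 kcal/mol, is what to expect at ωB97M-V/def2-TZVP: it held in eight of ten or more of these steps. On this step itself 29.2 kcal/mol with the median added gives 25.4 kcal/mol, 0.2 kcal/mol from the 25.6 kcal/mol at ωB97M-V/def2-TZVP: within that allowance; without the median added the miss is 3.6 kcal/mol; this step is itself among the 211 steps counted.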